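Groups first, reading off `C[Si](C)(C)C[C:3]1=[CH:7][C:4](=O)[C@H:2]1C>>C[Si](C)(C)C/[C:3](=[CH:2]\C)[CH:7]=[C:4]=O`: C2 is a stereocentre and bears a methyl group and one hydrogen, C3 bears a trimethylsilylmethyl group attached through its methylene carbon, C7 bears one hydrogen, and C4 bears the carbonyl oxygen. The reactant is a four-membered all-carbon ring holding a ketone and one double bond. Connectivity, for my later self: C2 is joined to C3 and C4, C7 is joined to C3 and C4, and the ring double bond is C7-C3. Now the changes. C4-C2 breaks, and that opens the ring. C3-C2 rises to a double bond, with two different groups at each end. C7-C3 drops to a single bond. C4-C7 rises to a double bond. The product is an open chain, and C4 now has just two neighbours, C7 and the oxygen, with a double bond to each.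

For this reaction's class there is a card (the numbers of one class's reactions, counted together), made from 41 reactions that we computed ourselves; as drawn, each is an electrocyclic ring opening of a cyclobutenone to a vinylketene; without exception they start from a 4-methylcyclobutenone with a group at position 3; the card takes, of each reaction, the path that forms the new stereogenic double bond in the (Z) form. Measured from the minimum at the reactant end of the path, every barrier here is an electronic energy at ωB97M-V/def2-TZVP//B3LYP-D3(BJ)/def2-SVP in the gas phase. On the card the middle eight tenths of the barriers run from 27.0 kcal/mol to 31.3 kcal/mol, around a median of 27.9 kcal/mol. The card's test on itself: each member is left out in turn and given the median of the others; the mean absolute error is 1.0 kcal/mol, and 83% of the estimates lie within two kcal/mol. Made without this reaction, the estimate is 27.9 kcal/mol. Calculated, this reaction's barrier is 27.4 kcal/mol. The range of eight in ten of the card's barriers has this one inside it. The estimate stands 0.5 kcal/mol too high, which is smaller than the 1.0 kcal/mol that the card errs by on the mean. At the saddle point, C4-C2 spans 2.08 Å to 2.12 Å over the card's middle eight tenths, is estimated at 2.09 Å and calculated at 2.08 Å.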